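`COC(=O)C[C:8]1=[C:3](C(F)(F)F)[N:2](C)[C:5](=[O:1])[C:9]1=O`

A: We stand at the reactant end of the path, with the ring whole. It has five members, in the order C8, C3, N2, C5, C9, and the step as drawn is `COC(=O)C[C:8]1=[C:3](C(F)(F)F)[N:2](C)[C:5](=[O:1])[C:9]1=O>>COC(=O)C[C:8](/[C:3](C(F)(F)F)=[N:2]/C)=[C:9]=O.[C-:5]#[O+:1]`.

B: Name what hangs on that ring.

A: C3 bears the trifluoromethyl group and N2 a methyl group. C8 bears a methylene group that carries the methyl ester. C8 and C3 share the ring double bond. C5 and C9 are neighbouring carbonyl carbons, with O1 on C5.

B: And the name of the step?

A: The step drawn here, read from left to right, is a loss of carbon monoxide from a pyrrole-2,3-dione to an imidoylketene.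

B: Now the bonds that change, as drawn.

A: N2-C5 and C5-C9 break, so C5 leaves the ring with O1 as `[C-]#[O+]`. What remains is the open chain `C/N=C(/C(=C=O)CC(=O)OC)C(F)(F)F`.

B: Read the rest of the drawing for me.

A: N2-C3 rises to a double bond, C8-C3 drops to a single bond, and C9-C8 rises to a double bond. C9 keeps its oxygen, so C8, C9 and that oxygen form the ketene end of the chain. N2 keeps its methyl group. C5 and O1 are drawn with a triple bond between them, with a formal minus on C5 and a formal plus on O1.

B: Give me the terms for walking the path.

A: Unless something else is named, an energy here is an electronic energy at B3LYP-D3(BJ)/def2-SVP in the gas phase, and a barrier is counted from the minimum at the reactant end of the path. Bond orders are Wiberg bond orders in the IAO basis. The path has a single stage.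

B: Where does the transition state lie?

A: The transition state comes at 56% of the stretch of the path in which the bonds change. Look at N2-C5 and C5-C9 at that point: 56% into the stretch of the path in which the bonds change, the electronic energy at B3LYP-D3(BJ)/def2-SVP in the gas phase stands at 51.2 kcal/mol above the minimum at the reactant end of the path; N2-C5 is 2.15 Å long (bond order 0.27), C5-C9 is 2.32 Å long (0.21).

B: How high is the barrier?

A: The calculation gives a 51.2 kcal/mol barrier in electronic energy above the minimum at the reactant end of the path at B3LYP-D3(BJ)/def2-SVP in the gas phase. Beside it stands a 48.8 kcal/mol barrier in electronic energy above the minimum at the reactant end of the path at ωB97M-V/def2-TZVP//B3LYP-D3(BJ)/def2-SVP in the gas phase.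

B: How far have the two breaking bonds changed by the transition state, in bond order?

A: The two breaking bonds have made 76% of their change in bond order at the transition state, on average: by that measure (under 40% early, over 60% late) it is late; where it lies on the way, in per cent of the stretch, is another measure.

B: Where do N2-C5 and C5-C9 stand at the close of the stretch?

A: 100% into the stretch of the path in which the bonds change, the electronic energy at B3LYP-D3(BJ)/def2-SVP in the gas phase stands at 46.6 kcal/mol above the minimum at the reactant end of the path; N2-C5 is 2.57 Å long (bond order 0.10), C5-C9 is 2.87 Å long (0.02). At 100% of that stretch the path is not yet at its end: the energy there lies 5.7 kcal/mol above the minimum at the product end of the path. The step has a reaction energy in electronic energy between the minima at the two ends of the path at B3LYP-D3(BJ)/def2-SVP in the gas phase that comes to 40.9 kcal/mol. On the same geometries the more reliable ωB97M-V/def2-TZVP gives this step a reaction energy of +32.0 kcal/mol.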